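The reaction as drawn is `CC1(Cc2ccccc2)C[C:4](=[O+:7][O-:3])C1>>CC1(Cc2ccccc2)C[C:4]2(C1)[O:7][O:3]2`. The reactant is built on a four-membered carbon ring. One ring carbon bears a methyl group and a benzyl group, which makes it a quaternary centre, and two methylene groups link it to C4, the ring carbon opposite. Outside the ring, C4 carries a chain of two oxygens: O7 is joined to C4 by a double bond and bears a formal positive charge, while the terminal atom, O3, is bonded to O7 alone and bears a formal negative charge. The step drawn here, read from left to right, is a closure of a carbonyl oxide to a dioxirane. The product, `CC1(Cc2ccccc2)C[C:4]2(C1)[O:7][O:3]2`, is again one molecule, built from the same atoms as the reactant. The new bond is C4-O3, which joins the terminal oxygen to the carbon. C4-O7 drops to a single bond. The atoms whose bonding changes are C4, O3 and O7. C4 is bonded to three atoms in the reactant and to four in the product. The product contains a three-membered ring made of one carbon and two oxygens. That carbon is also a member of the four-membered ring, and the two rings meet in a spiro arrangement. Both formal charges are gone on the product side, where every atom is drawn neutral. For both reaction energies the reactant side's energy is taken off the product side's: a difference between the reactant and the product, each at its lowest located minimum; energies, geometries and harmonic frequencies alike come from B3LYP-D3(BJ)/def2-SVP, gas phase; throughout this class one molecule becomes another. For this step the calculation gives a reaction energy of -21.6 kcal/mol in electronic energy and of -20.9 kcal/mol with zero-point energy: its correction is +0.7 kcal/mol. Zero-point energy is what vibrations hold even at absolute zero, and the correction is its change from the reactant side to the product side; no molecule is gained or lost here, so the correction reflects stiffer or softer vibrations, not more or fewer of them. Across all classes, over 17,607 computed steps in which one molecule becomes another (none larger than 26 non-hydrogen atoms), the correction has a median of 0.0 kcal/mol, and four in five lie between -0.9 kcal/mol and +1.9 kcal/mol; without a class to go by, the rule by the count of molecules gives the estimate: the electronic reaction energy itself, with a margin of 1.9 kcal/mol. +0.6 kcal/mol is the median correction of 32 counted steps of this one class; four in five of them lie from +0.3 kcal/mol to +0.8 kcal/mol; this step lies inside that range. The class's rule gives a further step's reaction energy with zero-point energy as its electronic reaction energy plus 0.6 kcal/mol, and its margin is 0.3 kcal/mol (how far that range reaches from its median: at least four in five of the counted steps stay within that margin); the two margins come from how far the corrections scatter; the error of the level itself is in neither. Here the rule by the count of molecules leaves -21.6 kcal/mol as it stands, and the calculation gives -20.9 kcal/mol: a gap of 0.7 kcal/mol, inside that rule's margin of 1.9 kcal/mol. With the class known, -21.6 kcal/mol plus 0.6 kcal/mol comes to -21.0 kcal/mol, which leaves 0.1 kcal/mol to the computed -20.9 kcal/mol, inside the class's margin of 0.3 kcal/mol; the nearer estimate is the class's.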